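Let us start with the structures as drawn: `C/[CH:8]=[CH:3]/[CH:4]=[CH:2]/c1ccccc1.FC[CH:9]=[O:5]>>C[C@H:8]1[CH:3]=[CH:4][C@@H:2](c2ccccc2)[C@H:9](CF)[O:5]1`. What sits on the reacting atoms? C2 carries the phenyl ring and C8 carries the methyl group, at the two ends of the diene. C9 is the carbonyl carbon of the aldehyde, it bears O5, and the fluoromethyl group hangs on it. C2-C9 forms and C8-O5 forms, and the drawn product has a six-membered ring that holds O5. C4-C3 rises to a double bond, while C2-C4, C3-C8 and C9-O5 drop to single bonds.

As drawn, from left to right, this step is a hetero-Diels-Alder reaction of a diene with a heterodienophile.

The transition state is exo, and its reacting atoms form a ring of six.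

What would you expect from all this? The forecaster reasoned that a carbonyl group should be a poor partner for a neutral diene. It thought the fluoromethyl group would help the carbonyl only modestly. It also expected the phenyl and methyl groups to help the diene a little. The forecaster assumed that the diene must change its shape to close, and that this would cost some energy.

Now, how high is the barrier? Before any number, fix the convention: here the level is ωB97M-V/def2-TZVP//B3LYP-D3(BJ)/def2-SVP in the gas phase, energies are told in electronic energy and a barrier is measured from the separated molecules, save where something else is named. For the bare electronic energy, the calculation arrives at a barrier of 22.8 kcal/mol at ωB97M-V/def2-TZVP//B3LYP-D3(BJ)/def2-SVP in the gas phase, in electronic energy, above the separated molecules. The blind forecast of 28.0 kcal/mol for the barrier in electronic energy above the separated molecules at ωB97M-V/def2-TZVP//B3LYP-D3(BJ)/def2-SVP in the gas phase lies 5.2 kcal/mol over the calculated value.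

But which number is "the barrier"? Walk through the kinds of energy with me. Include the vibrational ground state and you have a barrier of 25.0 kcal/mol at ωB97M-V/def2-TZVP//B3LYP-D3(BJ)/def2-SVP in the gas phase, in electronic energy with zero-point energy, above the separated molecules. Pass to enthalpy and you find a barrier of 23.9 kcal/mol at ωB97M-V/def2-TZVP//B3LYP-D3(BJ)/def2-SVP in the gas phase, in enthalpy, above the separated molecules.

The free energy of activation is the difference in Gibbs free energy between the saddle point and the starting state, and it is the quantity that enters a rate. Here the calculation has a barrier of 39.0 kcal/mol at ωB97M-V/def2-TZVP//B3LYP-D3(BJ)/def2-SVP in the gas phase, in free energy (harmonic, 1 atm), above the separated molecules. Treat the low modes differently and the figure becomes a barrier of 39.3 kcal/mol at ωB97M-V/def2-TZVP//B3LYP-D3(BJ)/def2-SVP in the gas phase, in free energy (low modes after Grimme, 1 atm), above the separated molecules. Change the standard state and you read a barrier of 37.1 kcal/mol at ωB97M-V/def2-TZVP//B3LYP-D3(BJ)/def2-SVP in the gas phase, in free energy (harmonic, 1 M), above the separated molecules. The same change, with the Grimme treatment, brings a barrier of 37.4 kcal/mol at ωB97M-V/def2-TZVP//B3LYP-D3(BJ)/def2-SVP in the gas phase, in free energy (low modes after Grimme, 1 M), above the separated molecules.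

From where do you count? Move the zero and the calculation reports a barrier of 25.8 kcal/mol at ωB97M-V/def2-TZVP//B3LYP-D3(BJ)/def2-SVP in the gas phase, in electronic energy, above the complex of the two partners. The free-energy count from there comes to a barrier of 29.3 kcal/mol at ωB97M-V/def2-TZVP//B3LYP-D3(BJ)/def2-SVP in the gas phase, in free energy (low modes after Grimme, 1 atm), above the complex of the two partners.

Where does the step lead? The forecaster reasoned that two pi bonds would be traded for two sigma bonds. It expected a smaller release than in an all-carbon case, since it thought the carbonyl pi bond strong and the phenyl conjugation at C2 lost. Even so, the closure should run clearly downhill.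

The step has a reaction energy of -23.4 kcal/mol at ωB97M-V/def2-TZVP//B3LYP-D3(BJ)/def2-SVP in the gas phase, in electronic energy, between the minima at the two ends of the path. The smaller basis gives a reaction energy of -19.3 kcal/mol at B3LYP-D3(BJ)/def2-SVP in the gas phase, in electronic energy, between the minima at the two ends of the path. The two sides also show a reaction energy of -26.3 kcal/mol at ωB97M-V/def2-TZVP//B3LYP-D3(BJ)/def2-SVP in the gas phase, in electronic energy, between the separate, relaxed molecules of the two sides. The blind forecast of -20.0 kcal/mol for the reaction energy in electronic energy between the separate, relaxed molecules of the two sides at ωB97M-V/def2-TZVP//B3LYP-D3(BJ)/def2-SVP in the gas phase lies 6.3 kcal/mol over the calculated value.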